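What could the forecaster see, and what could it not? It saw the reaction as drawn, `CC(C)C[C@H:1]([CH:4]=[CH2:9])[S:6][C:5]#[N:3]>>CC(C)C/[CH:1]=[CH:4]\[CH2:9][N:3]=[C:5]=[S:6]`, along with the bonds that change, the level and the medium. It saw no number from any calculation.

The step drawn here, read from left to right, is a [3,3]-sigmatropic rearrangement of an allylic cyanate or thiocyanate to an isocyanate or isothiocyanate.

The drawing settles some things. S6 is bonded to C1 and to C5, C5 carries a triple bond to N3, and C1 bears the isobutyl group and the vinyl unit C4-C9. N3-C9 forms and S6-C1 breaks. C4-C9 drops to a single bond and C1-C4 rises to a double bond. C5-S6 rises to a double bond as well, and the triple bond N3-C5 becomes a double bond. What the drawing withholds is everything that has a size: how high the climb is, how long the two changing bonds are at the top, and where along the path the top lies.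

Those things had to be reasoned out. The forecaster pictured one concerted event in a ring of the six atoms C1, C4, C9, N3, C5 and S6. It reasoned that no major charges would arise. The forecaster argued that the carbon-sulfur bond was long and weak. It thought that the cyano nitrogen could reach C9 easily. The forecaster assumed that the isobutyl group on C1 would weaken the breaking bond further. The forecaster concluded with one figure for the barrier. Sulfur should form long bonds, so S6-C1 should be stretched at the top. The nitrogen should have travelled only part of the way, and N3-C9 should still be long. The forecaster guessed one distance for each. Breaking and forming should progress together, so the transition state should sit near the middle of the path.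

First, does the calculation find a true saddle point between the two ends? The optimised structure has a single imaginary frequency of 250i cm-1.

Next comes the height, and a height needs its terms. For all that comes, unless the sentence names something else, read every energy as electronic energy at M06-2X/def2-TZVP on geometries from B3LYP-D3(BJ)/def2-SVP in the gas phase and every barrier as measured from the minimum at the reactant end of the path. The calculation gives a barrier of 23.4 kcal/mol above the minimum at the reactant end of the path, in electronic energy at M06-2X/def2-TZVP//B3LYP-D3(BJ)/def2-SVP in the gas phase. The blind forecast of 25.0 kcal/mol for the barrier in electronic energy above the minimum at the reactant end of the path at M06-2X/def2-TZVP//B3LYP-D3(BJ)/def2-SVP in the gas phase came out 1.6 kcal/mol too high, which counts as a hit. What does the whole step release or cost? Its balance is a reaction energy of -7.7 kcal/mol between the minima at the two ends of the path, in electronic energy at M06-2X/def2-TZVP//B3LYP-D3(BJ)/def2-SVP in the gas phase.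

Now the breaking bond. The path opens with an S6-C1 distance of 1.90 Å at the reactant end of the path. Then comes an S6-C1 distance of 2.65 Å at the transition state. The forecast of 2.50 Å for S6-C1 came out 0.15 Å too short, which counts as a hit.

What of the forming bond? The finished bond has an N3-C9 distance of 1.44 Å at the product end of the path. Against that stands an N3-C9 distance of 2.19 Å at the transition state. The forecast of 2.20 Å for N3-C9 came out 0.01 Å too long, which counts as a hit.

Which of the two carries the motion across the top? N3-C9 makes up 73% of the stretching of the two forming and breaking bonds in the imaginary mode, and S6-C1 makes up 27% of the stretching of the two forming and breaking bonds in the imaginary mode.

Distances leave one thing open, and it needs a measure of its own: by bond order is meant the Wiberg bond order in the IAO basis, by charge the IAO charge, at B3LYP-D3(BJ)/def2-SVP. How far has each bond come at the top? The two bonds in question show N3-C9 with a bond order of 0.28 at the transition state and S6-C1 with a bond order of 0.29. Put as progress, N3-C9 has made 28% of its change in bond order, and S6-C1 has made 68% of its change in bond order. At the transition state, S6-C1 is further along than N3-C9. The comparison of the two comes to a synchronicity of 0.58 at the transition state. The forecaster guessed that breaking and forming would progress together, but by this measure the breaking runs ahead.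

The rest of the ring raises the same question. The three carbons show C1-C4 with a bond order of 1.48 at the transition state and C4-C9 with a bond order of 1.47. The unit of sulfur, carbon and nitrogen shows C5-S6 with a bond order of 1.50 and N3-C5 with a bond order of 2.42.

Does the path break into parts? Along the path the bonds change in one stage.

Where, then, does the top lie on the path? The two forming and breaking bonds have made 48% of their change in bond order on average at the transition state. The blind forecast that the transition state would be central holds: the transition state is central.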